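Notes on one forecast, kept for later. The forecaster could see the two structures, the bonds that change, the level and the medium, and it was told what to estimate. It could see nothing from the calculation: no energy, no distance, no orbital. So the reasoning below comes from the drawing alone.

The step as drawn: `C/[N+:6]([CH2-:5])=[CH:3]/[C:8](C)=O.c1coc(C[C:2]#[CH:4])n1>>C[N:6]1[CH2:5][C:2](Cc2ncco2)=[CH:4][C@@H:3]1[C:8](C)=O`. The step drawn here, read from left to right, is a 1,3-dipolar cycloaddition of an azomethine ylide to an alkyne. Partner A is `[CH2-:5]/[N+:6](C)=[CH:3]\[C:8](C)=O`, which bears C3, C5, N6 and C8, and partner B is `[CH:4]#[C:2]Cc1ncco1`, which bears C2 and C4.

Reading partner A along its chain: C5 is a methylene carbon with a formal negative charge, N6 carries a methyl group and the formal positive charge, and N6 is double-bonded to C3. C3 has one hydrogen and is joined to C8, the carbonyl carbon of an acetyl group. In partner B, C2 is the inner alkyne carbon and bears a methylene link to the ring that holds oxygen and nitrogen, while C4 is the terminal carbon with its hydrogen. Two new bonds are needed, C3-C4 and C5-C2. The triple bond C4-C2 stands as a double bond in the product, and the double bond N6-C3 as a single bond. The ring of the product has five members, and the acetyl group stays on C3.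

Then the forecast. The forecaster reasoned that the acetyl group would pull charge away from C3. It reasoned that C5 would be left as the more electron-rich, nucleophilic end of partner A. The forecaster judged partner B to be essentially unactivated, with its ring out of conjugation with the triple bond. The forecaster thought that the main donation would run from partner A into the empty orbital of partner B. The forecaster concluded that C5-C2 would be noticeably shorter than C3-C4 at the saddle point. The forecaster assumed an exothermic addition with an early transition state and long forming bonds. The forecaster reasoned that the lack of strong activation on partner B would show in the height of the barrier.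

Now the calculation. The path has a single stage, and the saddle point carries a single imaginary frequency of 374i cm-1. At the saddle point, the carbonyl of the acetyl group lies s-cis to the reacting double bond N6-C3.

Begin with the bond that joins the acetyl-bearing carbon to the terminal alkyne carbon. The product carries C3-C4 measuring 1.51 Å at the product end of the path, and the saddle point has C3-C4 measuring 2.50 Å at the transition state. The forecast of 2.42 Å for C3-C4 turned out 0.08 Å too short, which counts as a hit. For the other new bond, the product end brings C5-C2 measuring 1.51 Å at the product end of the path, while the optimised saddle point stands at C5-C2 measuring 2.27 Å at the transition state. The forecast of 2.22 Å for C5-C2 turned out 0.05 Å too short, which counts as a hit.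

Next, the motion across the saddle point. C3-C4 makes up 28% of the stretching of the two forming bonds in the imaginary mode, and C5-C2 makes up 72% of the stretching of the two forming bonds in the imaginary mode.

Now for how far the bonds have come. Bond orders are Wiberg bond orders in the IAO basis and charges are IAO charges, at B3LYP-D3(BJ)/def2-SVP. The two new bonds stand at C3-C4 with a bond order of 0.21 at the transition state and C5-C2 with a bond order of 0.29. Neighbouring bonds show C4-C2 with a bond order of 2.57, C3-C8 with a bond order of 1.16 and C5-N6 with a bond order of 1.38. C3-C4 has made 20% of its change in bond order, and C5-C2 has made 28% of its change in bond order. The two forming bonds have made 24% of their change in bond order on average, with a synchronicity of 0.83 at the transition state. The blind forecast that the transition state would be early holds: the saddle point is early.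

Now the energies. Here the level is ωB97M-V/def2-TZVP//B3LYP-D3(BJ)/def2-SVP in the gas phase, energies are told in electronic energy and a barrier is measured from the complex of the two partners, save where something else is named. Getting the two partners into their saddle-point shapes has a price: the electronic distortion energy of partner A at B3LYP-D3(BJ)/def2-SVP in the gas phase, 9.0 kcal/mol, is smaller than that of partner B, 10.2 kcal/mol. Their contact at that point brings an electronic interaction energy of -18.5 kcal/mol between the two distorted partners at the transition state at B3LYP-D3(BJ)/def2-SVP in the gas phase. Over the whole path there is a reaction energy that comes to -63.3 kcal/mol between the minima at the two ends of the path, in electronic energy at ωB97M-V/def2-TZVP//B3LYP-D3(BJ)/def2-SVP in the gas phase.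

Last comes the height of the saddle point. With the saddle point and the minima on both sides kept as optimised at B3LYP-D3(BJ)/def2-SVP, the barrier in electronic energy above the complex of the two partners in the gas phase comes to 9.6 kcal/mol at B3LYP-D3(BJ)/def2-SVP, 9.2 kcal/mol at B3LYP-D3(BJ)/6-31G(d), 11.3 kcal/mol at B3LYP-D3(BJ)/def2-TZVP, 13.5 kcal/mol at ωB97X-D/def2-TZVP and 11.7 kcal/mol at ωB97M-V/def2-TZVP. The blind forecast of 13.5 kcal/mol for the barrier in electronic energy above the complex of the two partners at ωB97M-V/def2-TZVP//B3LYP-D3(BJ)/def2-SVP in the gas phase turned out 1.8 kcal/mol too high, which counts as a hit.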